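How long are the forming bond and the breaking bond at the saddle point? I write the step down as drawn: `[C@@H]12[N:6](C[C@H](O)[C@H]3[C@H](O[C@H]4[C@H](O)[C@H]([C@@H]([C@@H](CO)O4)O)O)OC=C([C@H]3C2)C(=O)OC)CC[C@@]21C(Nc1c2cccc1)=O.O=C([CH2:2][Cl:5])NC>>CNC(=O)[CH2:2][N@@+:6]12CC[C@]3(C(=O)Nc4ccccc43)[C@@H]1C[C@@H]1C(C(=O)OC)=CO[C@@H](O[C@@H]3O[C@H](CO)[C@@H](O)[C@H](O)[C@H]3O)[C@@H]1[C@@H](O)C2.[Cl-:5]`

The step is a substitution of halide by a tertiary amine.

I read the left side. N6 is a ring nitrogen with three carbon neighbours and no hydrogen. Those neighbours are two methylene carbons and one methine carbon, all in rings. The substrate's other nitrogen sits in a lactam, bears a hydrogen and is drawn the same on both sides. C2 is a methylene carbon between Cl5 and the amide carbonyl of the chloroacetamide.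

Now the right side. N6 has four carbon neighbours and a formal plus charge. Cl5 stands alone as chloride. So two bonds change. N6-C2 forms. C2-Cl5 breaks. The ester and the hydroxyl groups stay as drawn.

I fix the two outer pictures. The chloroacetamide has C2-Cl5 at 1.79 Å in the path's first minimum. The product has N6-C2 at 1.51 Å at the product end of the path.

Now the saddle point, which has an N6-C2 distance of 2.06 Å and C2-Cl5 at 2.34 Å at the saddle point. How far has each bond changed there? I need a measure: Wiberg bond orders and charges are from GFN2-xTB. The transition state carries an N6-C2 bond order of 0.37 at the transition state, beside a C2-Cl5 bond order of 0.50.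

Which partner gives electrons to the new bond? I check the charge on each molecule. The substrate has given up charge at the saddle point, and the chloroacetamide has taken up charge at the saddle point.

One question is left: how high is the step? Both geometries and energies are those of OrbMol v2 (a neural network potential). For the energy, gas-phase free energy (low modes treated after Grimme, 298 K, 1 atm) is meant, measured from the separated molecules, if nothing else is said. I write down the answer for this step: a barrier of 36.7 kcal/mol. One starting conformer lies behind the barrier. The potential aims to copy ωB97M-V/def2-TZVPD.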